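`C[C@H:9]1C[C@:4]1(C)C/[N:1]=[NH+:3]/[CH2-:5]`

Let us draw the ring of five atoms in which the bonds change: C5, N3, N1, C4 and C9. The reactant is `C[C@H:9]1C[C@:4]1(C)C/[N:1]=[NH+:3]/[CH2-:5]`. In it C5 is a methylene end with a formal negative charge, bonded to N3, which carries a hydrogen and a formal positive charge. N3 is drawn with a double bond to N1, and N1 is linked through a methylene group to C4. C4 is a ring carbon of a cyclopropane and bears a methyl group; C9, its neighbour in that three-membered ring, bears a methyl group too.

The product is `C[CH:9]1C[C:4]2(C)C[N:1]2[NH:3][CH2:5]1`. Reading one drawing against the other, we see that C9-C5 forms, that C4-N1 forms, and that C4-C9 breaks. So the cyclopropane opens, C4 ends up in a new three-membered ring with N1 and the linking methylene group, and C9 ends up in a six-membered ring with C5, N3 and N1.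

What is open? Where on the path does the transition state lie? How high is the barrier? Do the two new bonds close together, or one after the other? And how does the opening of the cyclopropane stand against the closing of C4-N1?

Before we walk along the path we fix our conventions: unless something else is named, an energy here is an electronic energy at B3LYP-D3(BJ)/def2-SVP in the gas phase, and a barrier is counted from the minimum at the reactant end of the path, and the bond orders are of Wiberg's kind, in the IAO basis.

We go to the top of the profile and look at the three distances around C4 and C9. In the calculation, 29% into the stretch of the path in which the bonds change, the electronic energy at B3LYP-D3(BJ)/def2-SVP in the gas phase stands at 58.5 kcal/mol above the minimum at the reactant end of the path; C9-C5 is 2.23 Å long (bond order 0.38), C4-N1 is 2.39 Å long (0.18), C4-C9 is 2.09 Å long (0.47). As for its place, the transition state comes at 29% of the stretch of the path in which the bonds change. The climb to this point comes out as a 58.5 kcal/mol barrier in electronic energy above the minimum at the reactant end of the path at B3LYP-D3(BJ)/def2-SVP in the gas phase. A single-point energy on the same geometries yields a 61.4 kcal/mol barrier in electronic energy above the minimum at the reactant end of the path at ωB97M-V/def2-TZVP//B3LYP-D3(BJ)/def2-SVP in the gas phase.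

Now the question of sequence, for the two new bonds to begin with. The computed bond orders say that along the path C9-C5 changes before C4-N1. For the cyclopropane bond and the bond to nitrogen, along the path C4-N1 lags behind C4-C9.

What is left to look at is the product end, and there above all the distance from C4 to N1 and the gap between C4 and C9. At that end, 100% into the stretch of the path in which the bonds change, the electronic energy at B3LYP-D3(BJ)/def2-SVP in the gas phase stands at 4.0 kcal/mol below the minimum at the reactant end of the path; C9-C5 is 1.55 Å long (bond order 0.98), C4-N1 is 1.78 Å long (0.78), C4-C9 is 2.54 Å long (0.01).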